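Which bonds have to be made and broken in `C/[N:2]=[CH:9]/[CH-:8][N+:3]#[C:7]c1ccccc1F>>C[n:2]1[cH:9][cH:8][n:3][c:7]1-c1ccccc1F`? C7-N2 forms and closes the ring, and no bond breaks. N2 carries the methyl group, C7 the fluorophenyl ring. C9-N2 drops to a single bond, and C8-C9 rises to a double bond. C7-N3 is drawn triple on the left and stands in the ring on the right. The product holds a five-membered ring.

The step drawn here, read from left to right, is a ring closure of a C-imidoyl nitrile ylide to an imidazole.

How high is the saddle point between these two structures? And what exactly has to be specified before anyone may call a number the barrier? Does that number stay put when the kind of energy changes, or when the level does?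

A convention has to come before any figure. Unless the sentence names something else, read every energy as electronic energy at ωB97M-V/def2-TZVP on geometries from B3LYP-D3(BJ)/def2-SVP in the gas phase and every barrier as measured from the reactant at its lowest located minimum.

On that footing, the climb comes out as a 3.7 kcal/mol barrier at ωB97M-V/def2-TZVP//B3LYP-D3(BJ)/def2-SVP in the gas phase, in electronic energy, above the reactant at its lowest located minimum. That figure treats the nuclei as motionless, so what does the vibrational ground state do to it? The calculation arrives at a 3.4 kcal/mol barrier at ωB97M-V/def2-TZVP//B3LYP-D3(BJ)/def2-SVP in the gas phase, in electronic energy with zero-point energy, above the reactant at its lowest located minimum.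

The enthalpy of activation is the difference in enthalpy between the transition state and the reactant, the heat taken up in reaching the saddle point at constant pressure. Here the step has a 3.0 kcal/mol barrier at ωB97M-V/def2-TZVP//B3LYP-D3(BJ)/def2-SVP in the gas phase, in enthalpy, above the reactant at its lowest located minimum. At the level of the geometries, the barrier, counted from the reactant at its lowest located minimum, moves by 0.7 kcal/mol when enthalpy takes the place of electronic energy at B3LYP-D3(BJ)/def2-SVP in the gas phase: the two values count as about the same.

What of free energy? The harmonic treatment yields a 4.0 kcal/mol barrier at ωB97M-V/def2-TZVP//B3LYP-D3(BJ)/def2-SVP in the gas phase, in free energy (harmonic, 1 atm), above the reactant at its lowest located minimum. Does the standard state matter? The other standard state yields a 4.0 kcal/mol barrier at ωB97M-V/def2-TZVP//B3LYP-D3(BJ)/def2-SVP in the gas phase, in free energy (harmonic, 1 M), above the reactant at its lowest located minimum. The low modes are the next thing to check. Handling them after Grimme brings a 4.0 kcal/mol barrier at ωB97M-V/def2-TZVP//B3LYP-D3(BJ)/def2-SVP in the gas phase, in free energy (low modes after Grimme, 1 atm), above the reactant at its lowest located minimum. Changing the standard state once again brings a 4.0 kcal/mol barrier at ωB97M-V/def2-TZVP//B3LYP-D3(BJ)/def2-SVP in the gas phase, in free energy (low modes after Grimme, 1 M), above the reactant at its lowest located minimum. At the level of the geometries, the barrier, counted from the reactant at its lowest located minimum, moves by 0.3 kcal/mol when free energy (low modes after Grimme, 1 atm) takes the place of electronic energy at B3LYP-D3(BJ)/def2-SVP in the gas phase: the two values count as about the same.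

One question remains on the barrier: what happens when the geometries stay fixed and the method of computing the energy changes? The barrier in electronic energy above the reactant at its lowest located minimum in the gas phase, always with the saddle point and the minima on both sides as optimised at B3LYP-D3(BJ)/def2-SVP, comes to 2.3 kcal/mol at B3LYP-D3(BJ)/def2-SVP, 2.8 kcal/mol at ωB97X-D/def2-SVP, 3.9 kcal/mol at ωB97X-D/def2-TZVP and 3.7 kcal/mol at ωB97M-V/def2-TZVP.

What does each change amount to against the geometry's own level? Keeping the basis set of that reference and changing the functional, the comparison runs as follows in the calculation. With B3LYP-D3(BJ)/def2-SVP as the reference, ωB97X-D/def2-SVP//B3LYP-D3(BJ)/def2-SVP moves the barrier, counted from the reactant at its lowest located minimum, by no more than 0.5 kcal/mol, in electronic energy in the gas phase: the two values count as about the same. And with the other basis set? With B3LYP-D3(BJ)/def2-SVP as the reference, ωB97X-D/def2-TZVP//B3LYP-D3(BJ)/def2-SVP gives a barrier, counted from the reactant at its lowest located minimum, that is 1.6 kcal/mol higher, in electronic energy in the gas phase.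

Where does the step lead? The closure has a reaction energy of -56.3 kcal/mol at B3LYP-D3(BJ)/def2-SVP in the gas phase, in electronic energy, between the minima at the two ends of the path. It also has a reaction energy of -65.0 kcal/mol at ωB97M-V/def2-TZVP//B3LYP-D3(BJ)/def2-SVP in the gas phase, in electronic energy, between the minima at the two ends of the path.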